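In `CC/[CH:3]=[CH:1]\[O:7][CH2:2][C:9]#[CH:4]>>CC[C@H:3]([CH:4]=[C:9]=[CH2:2])[CH:1]=[O:7]` one bond has to be made: C3-C4 forms. One bond has to be broken: O7-C2 breaks. One molecule stands on each side of the arrow, and every atom of the reactant reappears in the product.

The step drawn here, read from left to right, is a propargyl Claisen-type [3,3]-sigmatropic rearrangement to an allene.

What is the reactant? It is an ether. O7 joins C1, a carbon of a carbon-carbon double bond, to C2, a methylene carbon. The partner of C1 in that double bond is C3. C2 is attached to C9, and C9 carries a triple bond to C4, the terminal alkyne carbon. Read along the chain, the reacting atoms run C3, C1, O7, C2, C9, C4. A multiple bond stands at each end of this chain, and the bond that breaks stands in its middle. The new bond joins the two ends of the chain.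

Which groups sit on these atoms? C3 carries an ethyl group and one hydrogen. C1 carries one hydrogen, C2 carries two, and C4 carries one. O7 and C9 carry nothing beyond their neighbours in the chain. The ethyl group on C3 is the one substituent other than hydrogen on the reacting atoms.

What is the product? It holds an aldehyde and an allene on one carbon. The aldehyde group is made of C1 and O7, with the hydrogen of C1 still in place. The allene is made of C4, C9 and C2, with C2 as its methylene end and C4 bearing its hydrogen. C3 links the two groups and keeps its ethyl group and its hydrogen. With four different groups on it, C3 is a stereocentre in the product as drawn.

What else is redrawn along the chain? C1-O7 rises to a double bond. C3-C1 drops to a single bond. C2-C9 rises to a double bond. C9-C4, drawn triple in the reactant, is drawn double in the product.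

What do the reacting atoms form on the way between the two structures? At the saddle point C3, C1, O7, C2, C9 and C4 form a ring of six atoms.

How far a bond has come means the share that it has made of its change in Wiberg bond order between the path's two ends; energies are electronic, at B3LYP-D3(BJ)/def2-SVP, in the gas phase, counted from the minimum at the reactant end of the path. The step has a barrier of 26.8 kcal/mol and a reaction energy of -24.5 kcal/mol. The saddle point has C3-C4 at 2.21 Å (bond order 0.32) and O7-C2 at 1.78 Å (bond order 0.54). There the two forming and breaking bonds have come 38% of their way on the mean; in its class, 206 steps computed alike, the median is 39% and eight of ten lie between 35% and 40%: this step lies inside that span. Cut in two at their median reaction energy, -23.6 kcal/mol, these steps part so: the more downhill half has its saddle points at a median of 38%, the other half at 40%: in this class the bonds have come less far at the saddle points of the more downhill steps; this step is of the more downhill half. Over 167 classes computed alike the classes' saddle points lie at a median of 26% in the most downhill third of the classes, by their median reaction energies (-107.9 kcal/mol to -35.0 kcal/mol), of 39% in the middle third and of 51% in the third at the uphill end (-7.8 kcal/mol to +38.4 kcal/mol); this step's class, at -23.6 kcal/mol, stands in the middle third; for related steps textbooks know this direction, the more downhill the earlier the saddle point, as the Hammond postulate. On a next step of this step's class allow for 4 points to either side of the class's median: eight of ten or more of its steps lie within that; less far the more downhill that next step is.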